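Which bonds have to be made and broken in `[CH3:8][OH:9].C/[N:3]=[CH:5]/c1ccoc1>>[CH2:8]=[O:9].C[NH:3][CH2:5]c1ccoc1`? The step drawn here, read from left to right, is an uncatalysed transfer of two hydrogens from an alcohol to an imine.

Take the left-hand side, and you meet methanol and an imine. In methanol, C8 carries O9, the hydrogen H8 and two further hydrogens, and O9 carries H9. The two hydrogens that change partners therefore sit on neighbouring atoms, H8 on carbon and H9 on oxygen.

What sits on the imine? N3 is double-bonded to C5 and carries a methyl group. C5 carries one hydrogen and a furan ring. That ring is five-membered, with one oxygen and four carbons, and C5 is joined to the ring carbon that stands one carbon away from the ring oxygen.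

So which bonds go? In methanol, H8-C8 breaks and O9-H9 breaks. Where do the two hydrogens end up? Both end up on the imine, H8 on carbon and H9 on nitrogen: H8-C5 forms and H9-N3 forms.

What becomes of the bonds between the heavy atoms? C8-O9 rises to a double bond and C5-N3 drops to a single bond. C8 stays joined to O9, and C5 stays joined to N3. As drawn, no carbon, nitrogen or oxygen of one molecule gains a bond to a carbon, nitrogen or oxygen of the other, so two molecules stand on the left and two on the right.

What stays untouched? The methyl group on N3, the two further hydrogens on C8, the hydrogen that C5 carries on the left, and the furan ring.

On the right stand formaldehyde and a secondary amine, whose C5 is now a methylene carbon between N3 and the furan ring.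

B3LYP-D3(BJ)/def2-SVP for energies, geometries and harmonic frequencies alike, ideal gases at 298.15 K and 1 atm each; in this class two molecules meet at the saddle point, and barriers count from the separated molecules. From electronic to Gibbs free energy a barrier adds three changes: zero-point energy, thermal enthalpy, and entropy times minus the temperature. In electronic energy 21.6 kcal/mol, in free energy 31.3 kcal/mol: this reaction's correction comes to +9.7 kcal/mol. Two molecules become one unit at the saddle point, so free motion turns into vibration: the entropy term alone comes to +12.0 kcal/mol. 76 reactions of the class are counted: their median correction is +10.6 kcal/mol, and four of five run from +10.0 kcal/mol to +12.3 kcal/mol; here it lies under that range. For a further reaction of the class: its electronic barrier plus 10.6 kcal/mol, margin 1.7 kcal/mol: enough in at least four of five counted reactions. Here: 21.6 kcal/mol plus 10.6 kcal/mol makes 32.2 kcal/mol, against 31.3 kcal/mol computed: 0.9 kcal/mol apart, inside the margin; the margin is the longer of that range's two sides from the median, so a reaction beyond the end nearer the median can still lie inside it. B3LYP-D3(BJ)/def2-SVP puts this step's electronic barrier too low: on the same geometries ωB97M-V/def2-TZVP gives 31.7 kcal/mol.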